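`Br[C:6]#[N+:8][O-:1].CC[C:7](C)=[CH2:9]>>CC[C@@:7]1(C)[C:6](Br)=[N:8][O:1][CH2:9]1`

`Cl[C:6]#[N+:8][O-:1].CC[C:7](C)=[CH2:9]>>CC[C@:7]1(C)[C:6](Cl)=[N:8][O:1][CH2:9]1`

One class holds both reactions shown: taken from left to right as drawn, either one is a 1,3-dipolar cycloaddition of a nitrile oxide to an alkene.

The bromo member and the chloro member have the same alkene on the left-hand side, with C7 carrying a methyl and an ethyl group and C9 a methylene end. Beside it stands the nitrile oxide, a chain of C6, N8 and O1, with a positive formal charge on N8 and a negative formal charge on O1. The right-hand side of each reaction is a single molecule without formal charges, a five-membered ring of C6, N8, O1, C9 and C7. This ring has two bonds that the left-hand side has not: C6-C7 and O1-C9. None of the bonded pairs of atoms on the left-hand side is gone; C7-C9 drops to a single bond, and C6-N8, drawn triple, is drawn double in the ring. The one group changed is the halogen: bromine in the bromo member, chlorine in the chloro member. On both sides it sits on C6, an atom whose bonds change.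

The four numbers rest on the structures optimised at B3LYP-D3(BJ)/def2-SVP; neither the kind of energy nor the medium changes: each number is an electronic reaction energy in the gas phase; right-hand side less left-hand side, taken between the separate, relaxed molecules of the two sides: that is either member's reaction energy; a difference of 1.0 kcal/mol or less is too close to call; above that, the lower reaction energy is the more negative or less positive one.

At B3LYP-D3(BJ)/def2-SVP, -50.3 kcal/mol is computed as the reaction energy of the bromo member, -53.4 kcal/mol as that of the chloro member; the two differ by 3.1 kcal/mol, with the chloro member the lower.

The bromo member has a reaction energy of -57.4 kcal/mol at ωB97M-V/def2-TZVP, the chloro member one of -60.2 kcal/mol; the two differ by 2.8 kcal/mol, with the chloro member the lower.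

The difference, the chloro member's reaction energy less the bromo member's, is what a formal exchange would cost or give: the chloro member's reaction forwards together with the bromo member's backwards.

As the level changes, the bromo member's reaction energy shifts by -7.1 kcal/mol, the chloro member's by -6.8 kcal/mol; the difference was -3.1 kcal/mol and becomes -2.8 kcal/mol: a change of 0.3 kcal/mol.

From 961 reactions of this class 865 pairs were formed and counted: by size, reaction energies shift by 7.1 kcal/mol in the median and differences change by 0.5 kcal/mol; eight in ten differences change by no more than 1.1 kcal/mol; for the 624 pairs that can be ranked at B3LYP-D3(BJ)/def2-SVP, the ranking at ωB97M-V/def2-TZVP is the same in 542, reversed in none and too close to call in 82; this pair is part of that count.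

For one more pair from the class, no correction is applied: the difference at B3LYP-D3(BJ)/def2-SVP is taken over at ωB97M-V/def2-TZVP, and eight times out of ten that misses by 1.1 kcal/mol or less; the lower member stays the lower in 542 of 624 pairs that can be ranked; for a single reaction energy the median shift is 7.1 kcal/mol, two times the difference's 0.5 kcal/mol or more; what is measured is the change of level, not the error of either level.

For this pair the rule is off by 0.3 kcal/mol, a miss within the 1.1 kcal/mol that covers eight pairs in ten; the chloro member stays the lower member, at B3LYP-D3(BJ)/def2-SVP and at ωB97M-V/def2-TZVP.

How often such an estimate holds was counted on some computed cases of the class; for further cases it may hold less often.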